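Look first at the groups in the reaction as drawn: `[N-:3]=[N+:8]=[O:9].CCC[C:1]#[C:5]C>>CCC[c:1]1[n:3][n:8][o:9][c:5]1C`. As drawn, from left to right, this step is a 1,3-dipolar cycloaddition of nitrous oxide to an alkyne. What sits on the alkyne carbons? C1 carries a propyl chain and C5 carries a methyl group, so you can tell the two ends of the triple bond apart. Nitrous oxide carries no group at all: it is a chain of three atoms, N3, N8 and O9, with a formal negative charge on N3 and a formal positive charge on N8. Which atom meets which? Two bonds form: O9-C5 joins the oxygen to the methyl-bearing carbon, and N3-C1 joins the charged end nitrogen to the propyl-bearing carbon. C5-C1, a triple bond in the alkyne, is a ring bond in the product, which is drawn with no formal charges. At the saddle point, the reacting atoms form a ring of five atoms. The geometries are those optimised in the gas phase, and a solvent model enters by single-point energies on them; the level is B3LYP-D3(BJ)/def2-SVP throughout, and the kind of energy is electronic; as its zero a barrier has the separated molecules. For this step a barrier of 25.0 kcal/mol in a conductor-like polarizable continuum model of acetonitrile stands beside one of 24.3 kcal/mol in the SMD (solvation model based on density) continuum model of acetonitrile: a change of -0.7 kcal/mol. With 99 steps of this class counted, the barrier shifts by a median of -1.1 kcal/mol, in eight of ten steps by -1.2 kcal/mol to -0.7 kcal/mol; this step, itself counted, lies at the upper edge of that span. As for a further step of this class, take 1.1 kcal/mol off the value in the conductor-like model of acetonitrile, and the result estimates that step's barrier in the SMD model of acetonitrile; that estimate has a margin of 0.4 kcal/mol, the span's greatest distance from the median; the margin speaks of the shift alone and leaves open whether either model is right. Taking this step as the case, 25.0 kcal/mol less 1.1 kcal/mol is 23.9 kcal/mol, and the calculation in the SMD model of acetonitrile has 24.3 kcal/mol, so that 0.4 kcal/mol lies between the two, inside the margin; the barrier in the conductor-like model of acetonitrile, left as it is, lies 0.7 kcal/mol from the value computed in the SMD model of acetonitrile.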